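`C[C:8](C)=[CH:9][C:1](=[O:3])[NH:7]O`

Two methyl groups sit on C8 and a single hydrogen sits on C9 in the step `C[C:8](C)=[CH:9][C:1](=[O:3])[NH:7]O>>C[C:8](C)([CH:9]=[C:1]=[O:3])[NH:7]O`. The steps of its class are taken from two public data sets and computed anew: those in which the same pattern of bonds between the same elements forms, breaks and changes in order.

The reactant, `C[C:8](C)=[CH:9][C:1](=[O:3])[NH:7]O`, is an amide whose nitrogen N7 carries one hydrogen and a hydroxyl group. N7 is bonded to the carbonyl carbon C1, which bears O3 through a double bond. C1 is also bonded to C9, and C9 is joined by a double bond to C8. The alkene therefore has its two methyl groups at the C8 end and the amide carbonyl at the C9 end. Along the drawn chain, C1 and C9 lie between the nitrogen and C8, and C8 has no bond to any atom but carbon.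

The step takes the nitrogen off C1 and puts it on C8. N7-C1 breaks and N7-C8 forms. C8-C9 drops to a single bond, and C1-C9 rises to a double bond. O3 is drawn with a double bond to C1 on both sides of the arrow. The hydroxyl group and the hydrogen on N7, the hydrogen on C9 and both methyl groups keep their places, so this drawn change moves no hydrogen from one atom to another.

The product, `C[C:8](C)([CH:9]=[C:1]=[O:3])[NH:7]O`, is a ketene: C1 now bears double bonds to C9 and O3, and C8 now bears N7 as well as its two methyl groups and C9. At the saddle point, N7, C8, C9 and C1 form a ring of four atoms, with the changing bond C1-O3 outside it.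

Barriers from the minimum at the reactant end of the path, in electronic energy, in the gas phase, on geometries optimised at B3LYP-D3(BJ)/def2-SVP. This step's barrier is 50.0 kcal/mol at B3LYP/def2-SVP and 49.0 kcal/mol at B3LYP-D3(BJ)/def2-SVP: it moves by -1.0 kcal/mol. Among the 181 steps of its class computed alike the median move is -0.4 kcal/mol; between -1.1 kcal/mol and +0.1 kcal/mol lie eight of ten: this step lies inside that span. The class's median move, -0.4 kcal/mol, is small: what counts on a next step of this class computed alike is the allowance: the barrier at B3LYP/def2-SVP with the median added came within 0.7 kcal/mol of the barrier at B3LYP-D3(BJ)/def2-SVP in eight of ten or more of these steps. This step's own sum, 49.6 kcal/mol, misses its barrier at B3LYP-D3(BJ)/def2-SVP by 0.6 kcal/mol: within the allowance; taken as it is, the barrier at B3LYP/def2-SVP misses that at B3LYP-D3(BJ)/def2-SVP by 1.0 kcal/mol; this step is one of the 181 steps counted.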